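`COC(=O)[C@:6]12[C@@H](C3CC3)C[C@H:8]([CH:3]=[CH:1]1)[O:2][C:7]2=O`

Let us start with what sits around the reacting atoms. C6 is a quaternary carbon: it carries the methyl ester group, it is bonded to C1 and C7, and the remaining ring neighbour bears the cyclopropyl group. C7 is the lactone carbonyl carbon, bonded to O2, and O2 is bonded to C8. The double bond C1-C3 links C6 to C8 on the other side of the ring. The drawing reads `COC(=O)[C@:6]12[C@@H](C3CC3)C[C@H:8]([CH:3]=[CH:1]1)[O:2][C:7]2=O>>COC(=O)[C:6]1=[CH:1][CH:3]=[CH:8]C[C@@H]1C1CC1.O=[C:7]=[O:2]`. The step drawn here, read from left to right, is a retro-Diels-Alder loss of carbon dioxide from the bicyclic adduct of a 2-pyrone and an alkene.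

Reading the two sides, we see that C6-C7 breaks and C8-O2 breaks. C6-C1 rises to a double bond, C3-C8 rises to a double bond, C7-O2 rises to a double bond, and C1-C3 drops to a single bond.

What should this cost? The forecaster reasoned that loss of the bridge would relax the bicyclic framework. Carbon dioxide should be a very stable fragment, and the conjugated product diene should gain further from the ester. Two sigma bonds traded for two new pi bonds should count against this. It concluded that the step should be clearly downhill in electronic energy. The ester should also lower the barrier, since C6 would join an alkene conjugated to that group. The forecaster expected the relaxing framework to lower it as well.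

Now we need energies. Energies are given in electronic energy at ωB97M-V/def2-TZVP//B3LYP-D3(BJ)/def2-SVP in the gas phase, unless something else is named, and a barrier is counted from the reactant at its lowest located minimum. For the climb to the saddle point, the calculation has a 36.6 kcal/mol barrier in electronic energy above the reactant at its lowest located minimum at ωB97M-V/def2-TZVP//B3LYP-D3(BJ)/def2-SVP in the gas phase. The blind forecast of 31.0 kcal/mol for the barrier in electronic energy above the reactant at its lowest located minimum at ωB97M-V/def2-TZVP//B3LYP-D3(BJ)/def2-SVP in the gas phase came out 5.6 kcal/mol too low.

Let us walk through the kinds of energy. Zero-point energy is the vibrational energy that a molecule keeps even at its lowest vibrational level. With that term in the count we reach a 34.0 kcal/mol barrier in electronic energy with zero-point energy above the reactant at its lowest located minimum at ωB97M-V/def2-TZVP//B3LYP-D3(BJ)/def2-SVP in the gas phase. Enthalpy comes next, with a 34.4 kcal/mol barrier in enthalpy above the reactant at its lowest located minimum at ωB97M-V/def2-TZVP//B3LYP-D3(BJ)/def2-SVP in the gas phase. Free energy brings us to a 33.7 kcal/mol barrier in free energy (harmonic, 1 atm) above the reactant at its lowest located minimum at ωB97M-V/def2-TZVP//B3LYP-D3(BJ)/def2-SVP in the gas phase. Going from electronic energy to free energy (harmonic, 1 atm) at B3LYP-D3(BJ)/def2-SVP in the gas phase lowers the barrier, counted from the reactant at its lowest located minimum, by 2.9 kcal/mol. Now the treatment of the low modes, where we write down a 33.7 kcal/mol barrier in free energy (low modes after Grimme, 1 atm) above the reactant at its lowest located minimum at ωB97M-V/def2-TZVP//B3LYP-D3(BJ)/def2-SVP in the gas phase. The standard state comes at the end of this walk, and here we have a 33.7 kcal/mol barrier in free energy (harmonic, 1 M) above the reactant at its lowest located minimum at ωB97M-V/def2-TZVP//B3LYP-D3(BJ)/def2-SVP in the gas phase and a 33.7 kcal/mol barrier in free energy (low modes after Grimme, 1 M) above the reactant at its lowest located minimum at ωB97M-V/def2-TZVP//B3LYP-D3(BJ)/def2-SVP in the gas phase.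

Where do we count from? The minimum at the reactant end of the path is a starting point of its own. Back in electronic energy, that zero carries a 35.9 kcal/mol barrier in electronic energy above the minimum at the reactant end of the path at ωB97M-V/def2-TZVP//B3LYP-D3(BJ)/def2-SVP in the gas phase.

And where does the step lead? The path ends with a reaction energy of -10.0 kcal/mol in electronic energy between the minima at the two ends of the path at ωB97M-V/def2-TZVP//B3LYP-D3(BJ)/def2-SVP in the gas phase. We also note a reaction energy of -14.5 kcal/mol in electronic energy between the minima at the two ends of the path at B3LYP-D3(BJ)/def2-SVP in the gas phase. The two sides stand at a reaction energy of -8.8 kcal/mol in electronic energy between the separate, relaxed molecules of the two sides at ωB97M-V/def2-TZVP//B3LYP-D3(BJ)/def2-SVP in the gas phase. The blind forecast of -19.0 kcal/mol for the reaction energy in electronic energy between the separate, relaxed molecules of the two sides at ωB97M-V/def2-TZVP//B3LYP-D3(BJ)/def2-SVP in the gas phase came out 10.2 kcal/mol too low.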